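`Fc1cccc([C@@H:1]([O:9][CH:2]=[CH2:7])[CH:6]=[CH2:4])c1`

Let us draw the ring of atoms in which the bonds change: C1, O9, C2, C7, C4, C6, and back to C1. At the saddle point these reacting atoms form a ring of six atoms, a chair. The reactant is `Fc1cccc([C@@H:1]([O:9][CH:2]=[CH2:7])[CH:6]=[CH2:4])c1`. C1 carries the fluorophenyl ring, the oxygen O9 and the vinyl group made of C6 and C4. O9 in turn carries the other vinyl group, C2 and C7. The product is `Fc1cccc(/[CH:1]=[CH:6]\[CH2:4][CH2:7][CH:2]=[O:9])c1`, an aldehyde with a styrene-type double bond.

We read the changes off the two drawings. C7-C4 forms, joining the two methylene ends. O9-C1 breaks. C2-O9 rises to a double bond, and that gives the aldehyde. C1-C6 rises to a double bond next to the aryl ring. C7-C2 drops to a single bond. C6-C4 drops to a single bond. One bond forms and one breaks in this single step, and four others change their order.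

Now we need an energy, and with it a convention: unless something else is named, an energy here is an electronic energy at B3LYP-D3(BJ)/def2-SVP in the gas phase, and a barrier is counted from the reactant at its lowest located minimum. That is also the level at which the saddle point and the minima on both sides were optimised; every other level is a single point on those geometries. How high is the barrier at the geometry's own level? The calculation finds a barrier in electronic energy above the reactant at its lowest located minimum at B3LYP-D3(BJ)/def2-SVP in the gas phase that comes to 25.4 kcal/mol. And what does the step release? We get a reaction energy of -20.1 kcal/mol in electronic energy between the separate, relaxed molecules of the two sides at B3LYP-D3(BJ)/def2-SVP in the gas phase.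

What does the dispersion term contribute here? We take it away and obtain a barrier in electronic energy above the reactant at its lowest located minimum at B3LYP/def2-SVP//B3LYP-D3(BJ)/def2-SVP in the gas phase that comes to 27.4 kcal/mol. Said as a shift, at B3LYP-D3(BJ)/def2-SVP, in electronic energy, the D3(BJ) dispersion term lowers the barrier, counted from the reactant at its lowest located minimum, by 2.0 kcal/mol.

Next on the board is the other hybrid in the same basis set. Here we have a barrier in electronic energy above the reactant at its lowest located minimum at PBE0-D3(BJ)/def2-SVP//B3LYP-D3(BJ)/def2-SVP in the gas phase that comes to 28.4 kcal/mol. Against the geometry's own level, in electronic energy in the gas phase, the change from B3LYP-D3(BJ)/def2-SVP to PBE0-D3(BJ)/def2-SVP//B3LYP-D3(BJ)/def2-SVP raises the barrier, counted from the reactant at its lowest located minimum, by 3.0 kcal/mol. The reaction energy at this level is a reaction energy of -21.5 kcal/mol in electronic energy between the separate, relaxed molecules of the two sides at PBE0-D3(BJ)/def2-SVP//B3LYP-D3(BJ)/def2-SVP in the gas phase.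

Then come the two range-separated entries that share a name and differ in basis set. For the one in the same basis set as the geometry, in electronic energy in the gas phase, the change from B3LYP-D3(BJ)/def2-SVP to ωB97X-D/def2-SVP//B3LYP-D3(BJ)/def2-SVP raises the barrier, counted from the reactant at its lowest located minimum, by 7.5 kcal/mol. For its partner, in electronic energy in the gas phase, the change from B3LYP-D3(BJ)/def2-SVP to ωB97X-D/6-311+G(d,p)//B3LYP-D3(BJ)/def2-SVP raises the barrier, counted from the reactant at its lowest located minimum, by 5.9 kcal/mol.

What does the remaining level on our board say? The single point there yields a barrier in electronic energy above the reactant at its lowest located minimum at ωB97M-V/def2-TZVP//B3LYP-D3(BJ)/def2-SVP in the gas phase that comes to 32.2 kcal/mol. For the two sides of the step we write a reaction energy of -17.8 kcal/mol in electronic energy between the separate, relaxed molecules of the two sides at ωB97M-V/def2-TZVP//B3LYP-D3(BJ)/def2-SVP in the gas phase. As for the shift, in electronic energy in the gas phase, the change from B3LYP-D3(BJ)/def2-SVP to ωB97M-V/def2-TZVP//B3LYP-D3(BJ)/def2-SVP raises the barrier, counted from the reactant at its lowest located minimum, by 6.8 kcal/mol.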